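Take a look at this step with me, class: `COC(=O)[c:6]1[n:4][n:3][n:1](-c2cccc(OC)c2)[n:9]1>>COC(=O)[C:6]#[N+:9][N-:1]c1cccc(OC)c1.[N:4]#[N:3]`. What strikes you at once? The forecaster thought that the open product would lie high in energy above the intact ring. The step drawn here, read from left to right, is a loss of dinitrogen from a 2,5-disubstituted tetrazole to a nitrile imine. Now read the drawing with me. The drawn ring has five members. Going round it, you meet C6, N4, N3, N1 and N9. C6 carries the ester group, and N1 carries a methoxy-substituted aryl group. C6-N4 and N1-N3 break, and N3 and N4 leave as dinitrogen. The chain of C6, N9 and N1 remains, with a triple bond drawn between C6 and N9.

How high should the barrier be? The forecaster reasoned that the step would be strongly uphill, so the climb to the product would dominate the barrier. It expected the two substituents to help somewhat. The ester group on C6 should stabilise the new dipole, and the aryl group on N1 should spread the negative charge arriving there. The forecaster concluded that these two groups would ease the barrier only in part.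

And what should the transition state look like? The forecaster argued that so uphill a step would have a transition state resembling the products. Both breaking bonds should then be clearly stretched, and the dinitrogen unit should be close to formed. The forecaster reasoned that C6 would gain from its triple bond to N9 and that the ester group would help it leave N4. It argued that N1 would have to gather charge before it let go of N3.

So let us turn to the optimised structures. Begin with the two bonds that break, C6-N4 measuring 1.36 Å at the reactant end of the path and N1-N3 measuring 1.34 Å. Move on to the transition state, a saddle point with a single imaginary frequency of 427i cm-1. What moves in that mode? Of the stretching of the two breaking bonds in the imaginary mode, C6-N4 makes up 95%. How far has the carbon-nitrogen bond stretched by this point? The saddle point has C6-N4 measuring 1.79 Å at the transition state. The forecast of 2.05 Å for C6-N4 was 0.26 Å too long. Turn to the other breaking bond, with N1-N3 measuring 2.37 Å. The forecast of 1.85 Å for N1-N3 was 0.52 Å too short.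

Lengths are one measure, and the electrons give you another. By bond order is meant the Wiberg bond order in the IAO basis, by charge the IAO charge, at B3LYP-D3(BJ)/def2-SVP. The saddle point carries a bond order of 0.49 for C6-N4 at the transition state and a bond order of 0.21 for N1-N3. The bonds that stay in the two fragments stand at a bond order of 1.79 for C6-N9 and a bond order of 2.64 for N3-N4. How far along the way are the breaking bonds? C6-N4 has covered 63% of the way to its product bond order, and N1-N3 has covered 83% of the way to its product bond order. On average the two breaking bonds stand at 73% of their change in bond order. The blind forecast that the transition state would be late holds: this is a late transition state. And the course of the path? The path runs in two stages through a single transition state, with no minimum between them, and along the path C6-N4 lags behind N1-N3.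

That leaves the energy, so you need the convention. Energies are given in electronic energy at ωB97M-V/def2-TZVP//B3LYP-D3(BJ)/def2-SVP in the gas phase, unless something else is named, and a barrier is counted from the minimum at the reactant end of the path. Look at the far end of the path, where the calculation gives a 17.8 kcal/mol reaction energy in electronic energy between the minima at the two ends of the path at ωB97M-V/def2-TZVP//B3LYP-D3(BJ)/def2-SVP in the gas phase. And how high is the pass on the way there? With the saddle point and the minima on both sides kept as optimised at B3LYP-D3(BJ)/def2-SVP, the barrier in electronic energy above the minimum at the reactant end of the path in the gas phase comes to 36.1 kcal/mol at B3LYP-D3(BJ)/def2-SVP, 36.3 kcal/mol at B3LYP/6-31G(d), 47.5 kcal/mol at ωB97X-D/def2-SVP, 44.5 kcal/mol at ωB97X-D/def2-TZVP and 45.1 kcal/mol at ωB97M-V/def2-TZVP. The blind forecast of 40.0 kcal/mol for the barrier in electronic energy above the minimum at the reactant end of the path at ωB97M-V/def2-TZVP//B3LYP-D3(BJ)/def2-SVP in the gas phase was 5.1 kcal/mol too low. At this level the climb to the product makes up the smaller part of that barrier, not the dominant part that the forecaster expected.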